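`C[C@@H:7]1[NH:5][C:6](=O)[CH2:3]1`

On C7 sit a methyl group and one hydrogen, on N5 one hydrogen, on C6 a carbonyl oxygen, and on C3 two hydrogens, all in the four-membered ring of a small lactam: `C[C@@H:7]1[NH:5][C:6](=O)[CH2:3]1>>[H]/[N:5]=[CH:7]\C.O=[C:6]=[CH2:3]`. Its class: steps of two public data sets, computed anew, in which bonds between the same elements form, break and change their order in the same pattern.

Going round the ring of `C[C@H:7]1[CH2:3][C:6](=O)[NH:5]1`, N5 is bonded to C6 and C7, and C3 is bonded to C6 and C7. N5 and C6 make up the amide link, with the carbonyl oxygen on C6. C7 is the ring carbon next to nitrogen, and it is the one stereocentre in the drawing. C3 is the methylene group next to the carbonyl. The methyl group is the only substituent on the ring beyond the carbonyl oxygen, and the nitrogen carries no group other than its hydrogen. One neutral molecule stands on the left of the arrow and two neutral molecules on the right.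

The step cuts this ring across, through two bonds that share no atom. C7-C3 breaks and N5-C6 breaks. That leaves two fragments of two ring atoms each, N5 with C7 and C6 with C3. No hydrogen moves from one atom to another, and each ring atom keeps the groups it had. C7-N5 rises to a double bond, which gives the imine `[H]/[N:5]=[CH:7]\C`, and C7 is no longer a stereocentre. C3-C6 rises to a double bond, which gives the ketene `O=[C:6]=[CH2:3]`, where C6 now carries two double bonds, one to oxygen and one to C3.

Gas phase, electronic energies, barriers from the minimum at the reactant end of the path; the geometries come from B3LYP-D3(BJ)/def2-SVP. From M06-2X/def2-TZVP to ωB97M-V/def2-TZVP this step's barrier goes from 64.9 kcal/mol to 65.9 kcal/mol: by +1.0 kcal/mol. The 85 steps of its class computed alike show +0.6 kcal/mol in the median for that change, eight of ten between -0.3 kcal/mol and +1.7 kcal/mol: this step lies inside that span. What to allow for on a next step of this class computed alike: 1.1 kcal/mol around the barrier at M06-2X/def2-TZVP with the class's median added, as in eight of ten or more of these steps. For this step too the sum came within the allowance: 65.5 kcal/mol, 0.4 kcal/mol from its barrier at ωB97M-V/def2-TZVP; with nothing added the two barriers lie 1.0 kcal/mol apart; this step is one of the 85 steps counted.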